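Notes to self, for the next time I look at this saddle point.

Start with what is drawn: `[CH:1]#[N+:6][NH-:9].C[C:5](C)=[CH:4]C1CC1>>C[C:5]1(C)[NH:9][N:6]=[CH:1][C@@H:4]1C1CC1`. On the left, C1 carries one hydrogen and is triply bonded to N6, which has the positive formal charge. N9 carries one hydrogen and the negative formal charge. On the alkene, C5 carries two methyl groups, while C4 carries one hydrogen and a cyclopropyl ring. Two bonds form, C1-C4 and N9-C5. C4-C5 drops to a single bond, and C1-N6 is drawn triple on the left and double on the right. The product has a five-membered ring running through C5, N9, N6, C1 and C4, with both methyl groups still on C5 and the cyclopropyl ring still on C4.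

As drawn, from left to right, this step is a 1,3-dipolar cycloaddition of a nitrile imine to an alkene.

In the calculation, the reacting atoms form a ring of five atoms at the saddle point. That saddle point and the minima on both sides were optimised at B3LYP-D3(BJ)/def2-SVP, and every other level below is a single-point energy on those structures. How high is the barrier at the geometry's own level, and what does each other level give for the same step?

The level is B3LYP-D3(BJ)/def2-SVP in the gas phase, the energies are given in electronic energy and a barrier is counted from the separated molecules, unless something else is named. The step has a barrier of 6.9 kcal/mol in electronic energy above the separated molecules at B3LYP-D3(BJ)/def2-SVP in the gas phase. With it comes a reaction energy that comes to -62.0 kcal/mol in electronic energy between the separate, relaxed molecules of the two sides at B3LYP-D3(BJ)/def2-SVP in the gas phase.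

What happens once only the basis set changes? The answer for the barrier is a barrier of 9.5 kcal/mol in electronic energy above the separated molecules at B3LYP-D3(BJ)/def2-TZVP//B3LYP-D3(BJ)/def2-SVP in the gas phase. The other end of the step stands at a reaction energy that comes to -55.6 kcal/mol in electronic energy between the separate, relaxed molecules of the two sides at B3LYP-D3(BJ)/def2-TZVP//B3LYP-D3(BJ)/def2-SVP in the gas phase. With B3LYP-D3(BJ)/def2-SVP as the reference, B3LYP-D3(BJ)/def2-TZVP//B3LYP-D3(BJ)/def2-SVP gives a barrier, counted from the separated molecules, that is 2.6 kcal/mol higher, in electronic energy in the gas phase.

Staying with that family of names, B3LYP/6-31G(d) comes next. Here the step has a barrier of 13.4 kcal/mol in electronic energy above the separated molecules at B3LYP/6-31G(d)//B3LYP-D3(BJ)/def2-SVP in the gas phase. Alongside it stands a reaction energy that comes to -55.5 kcal/mol in electronic energy between the separate, relaxed molecules of the two sides at B3LYP/6-31G(d)//B3LYP-D3(BJ)/def2-SVP in the gas phase. With B3LYP-D3(BJ)/def2-SVP as the reference, B3LYP/6-31G(d)//B3LYP-D3(BJ)/def2-SVP gives a barrier, counted from the separated molecules, that is 6.5 kcal/mol higher, in electronic energy in the gas phase.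

Then comes a change of functional, with two basis sets to go through. The step now has a barrier of 9.2 kcal/mol in electronic energy above the separated molecules at M06-2X/6-311+G(d,p)//B3LYP-D3(BJ)/def2-SVP in the gas phase. The two sides are linked by a reaction energy that comes to -68.6 kcal/mol in electronic energy between the separate, relaxed molecules of the two sides at M06-2X/6-311+G(d,p)//B3LYP-D3(BJ)/def2-SVP in the gas phase. With B3LYP-D3(BJ)/def2-SVP as the reference, M06-2X/6-311+G(d,p)//B3LYP-D3(BJ)/def2-SVP gives a barrier, counted from the separated molecules, that is 2.3 kcal/mol higher, in electronic energy in the gas phase.

The second basis set with this functional brings a barrier of 12.1 kcal/mol in electronic energy above the separated molecules at M06-2X/def2-TZVP//B3LYP-D3(BJ)/def2-SVP in the gas phase. Beside it goes a reaction energy that comes to -64.6 kcal/mol in electronic energy between the separate, relaxed molecules of the two sides at M06-2X/def2-TZVP//B3LYP-D3(BJ)/def2-SVP in the gas phase. With B3LYP-D3(BJ)/def2-SVP as the reference, M06-2X/def2-TZVP//B3LYP-D3(BJ)/def2-SVP gives a barrier, counted from the separated molecules, that is 5.2 kcal/mol higher, in electronic energy in the gas phase.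

One more functional remains, and it uses the basis set of the geometry's own level. What does it give? The step has a barrier of 9.5 kcal/mol in electronic energy above the separated molecules at ωB97X-D/def2-SVP//B3LYP-D3(BJ)/def2-SVP in the gas phase. With it comes a reaction energy that comes to -71.7 kcal/mol in electronic energy between the separate, relaxed molecules of the two sides at ωB97X-D/def2-SVP//B3LYP-D3(BJ)/def2-SVP in the gas phase. With B3LYP-D3(BJ)/def2-SVP as the reference, ωB97X-D/def2-SVP//B3LYP-D3(BJ)/def2-SVP gives a barrier, counted from the separated molecules, that is 2.6 kcal/mol higher, in electronic energy in the gas phase.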